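Two bonds have to be made in `Clc1ccc(/[CH:2]=[S+:9]/[O-:8])cc1.CS[C:3]#[C:7]C>>CS[C:3]1=[C:7](C)[C@H:2](c2ccc(Cl)cc2)[S:9][O:8]1`: C2-C7 and O8-C3. Two drawn multiple bonds have to lose order as well: C2-S9, double in the sulfine, drops to a single bond, and C7-C3, triple in the alkyne, becomes the double bond of the ring.

As drawn, from left to right, this step is a 1,3-dipolar cycloaddition of a sulfine (a thiocarbonyl oxide) to an alkyne.

What can be read off the drawing with certainty? In the sulfine, C2 carries one hydrogen and the chlorophenyl ring, S9 carries the formal positive charge and O8 the formal negative one. In the alkyne, C3 carries the methylthio group and C7 the methyl group. In the drawn product, C3 is bonded to O8 and keeps the methylthio group, C7 is bonded to C2 and keeps the methyl group, and S9 links C2 to O8. That makes a ring of five atoms, C2, S9, O8, C3 and C7, and the formal charges are gone. The drawing therefore says which atom meets which. Nothing in it gives a distance or an energy.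

So what has to be known? Where on the path does the transition state lie? How high is it? Do the two new bonds change together or one after the other? And what energy separates the two ends of the path?

A number means nothing until its terms are fixed. What follows is electronic energy at B3LYP-D3(BJ)/def2-SVP in the gas phase wherever nothing else is named, with each barrier counted from the complex of the two partners. Likewise, by bond order is meant the Wiberg bond order in the IAO basis.

What has to be inspected now is the pair of gaps, C2 to C7 and O8 to C3, with the energy beside them. At 25% of the stretch of the path in which the bonds change the electronic energy at B3LYP-D3(BJ)/def2-SVP in the gas phase is 17.6 kcal/mol above the complex of the two partners, with C2-C7 at 2.17 Å (bond order 0.32), O8-C3 at 2.60 Å (0.13).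

Where, then, is the top of the profile? The transition state comes at 31% of the stretch of the path in which the bonds change, and judged by how far the bond changes have come, the transition state is early. A position says nothing of height, and height needs its own number. The calculation gives that saddle point an 18.1 kcal/mol barrier in electronic energy above the complex of the two partners at B3LYP-D3(BJ)/def2-SVP in the gas phase. Beside it stands a 25.5 kcal/mol barrier in electronic energy above the complex of the two partners at ωB97M-V/def2-TZVP//B3LYP-D3(BJ)/def2-SVP in the gas phase.

Next comes the question of sequence. Do the two new bonds change together or one after the other? Along the path C2-C7 changes before O8-C3. Where on the stretch does each of them reach its midpoint? C2-C7 reaches half of its change at 34% of the stretch of the path in which the bonds change, and O8-C3 reaches half of its change at 70% of that stretch. And how do the two compare at the saddle point itself? At the transition state, C2-C7 is further along than O8-C3.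

One look remains, past the maximum, where the same two gaps have to be checked again. How long are the new bonds there, what are their bond orders, and what is the energy? At 98% of the stretch of the path in which the bonds change the electronic energy at B3LYP-D3(BJ)/def2-SVP in the gas phase is 32.9 kcal/mol below the complex of the two partners, with C2-C7 at 1.54 Å (bond order 0.96), O8-C3 at 1.47 Å (0.95). The point at 98% of that stretch is not the path's end: its energy stands 15.9 kcal/mol above the minimum at the product end of the path. The calculation finds a reaction energy in electronic energy between the minima at the two ends of the path at B3LYP-D3(BJ)/def2-SVP in the gas phase that comes to -48.8 kcal/mol. Oxidised sulfur needs a larger basis than def2-SVP. On the same geometries the more reliable ωB97M-V/def2-TZVP gives this step a reaction energy of -43.5 kcal/mol.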